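`C[C@@:2]1([CH:9]=O)[CH:4]=[CH:3][CH:8]=[C:6]1Cl>>C[C:2]1=[C:6](Cl)[CH:8]=[CH:3][C@H:4]1[CH:9]=O`

`C[C@:2]1([CH:9]=O)[CH:4]=[CH:3][CH:8]=[C:6]1c1ccc([N+](=O)[O-])cc1>>C[C:2]1=[C:6](c2ccc([N+](=O)[O-])cc2)[CH:8]=[CH:3][C@@H:4]1[CH:9]=O`

The two reactions shown share their class: either one, taken from left to right as drawn, is a [1,5]-sigmatropic shift of an acyl group around a cyclopentadiene ring.

The chloro member and the 4-nitrophenyl member are built on the same frame: a five-membered carbon ring with a methyl group and a formyl group on one ring carbon. On the left-hand side of each reaction that carbon is C2, which carries the formyl carbon C9 and the methyl group and has no hydrogen; its neighbours in the ring are C4 and C6. On the right-hand side, C4 bears C9 and a hydrogen, and C2 has the methyl group as its one substituent. The right-hand side has a new bond, C9-C4, and the bond C9-C2 is gone. In the ring, C2-C6 and C3-C8 each rise to a double bond, while C4-C3 and C8-C6 each drop to a single bond. The stereocentre is C2 on the left-hand side and C4 on the right-hand side.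

The one group changed from member to member stands on C6: a chlorine atom in the chloro member, a 4-nitrophenyl ring in the 4-nitrophenyl member. It stands there on both sides of the reaction. C6 is itself an atom whose ring bonds change, and it is the direct neighbour of C2, where the bond to C9 is lost. From C4, where the new bond to C9 stands, the group's ring carbon is two bonds away.

A reaction energy is, for both members, the difference between the reactant and the product, each at its lowest located minimum, left-hand side subtracted from right-hand side; what is compared throughout is the electronic reaction energy at B3LYP-D3(BJ)/def2-SVP; in the solvent model no structure is relaxed again: reactants and products stand as optimised in the gas phase; two reaction energies within 1.0 kcal/mol of each other are too close to call; otherwise the more negative one is named as the lower.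

The chloro member's reaction energy in the gas phase amounts to -1.4 kcal/mol, the 4-nitrophenyl member's to 1.4 kcal/mol; the chloro member's reaction energy is the lower of the two, by 2.8 kcal/mol.

Taken in a conductor-like polarizable continuum model of toluene, the reaction energy is -1.6 kcal/mol in the chloro member's case and 1.2 kcal/mol in the 4-nitrophenyl member's; the two differ by 2.8 kcal/mol, with the chloro member the lower.

The difference, the 4-nitrophenyl member's reaction energy less the chloro member's, is itself a reaction energy: that of a formal exchange, the 4-nitrophenyl member's reaction run forwards and the chloro member's run backwards.

As the medium changes, the chloro member's reaction energy shifts by -0.2 kcal/mol, the 4-nitrophenyl member's by -0.2 kcal/mol; the difference is +2.8 kcal/mol both times: unchanged to the tenth.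

In this class, where 126 pairs of 121 reactions are counted, the median sizes are 0.2 kcal/mol for the shift of a reaction energy and 0.1 kcal/mol for the change of a difference; in eight pairs out of ten the change stays at 0.3 kcal/mol or less; a lower member is named in the gas phase in 60 pairs; in the conductor-like model of toluene that member stays lower in 56, gives way in none, and the call is too close in 4; this pair is part of that count.

If a further pair from the class is to be judged, the difference in the conductor-like model of toluene can be put equal to the one in the gas phase, a rule that is off by 0.3 kcal/mol or less eight times out of ten; in 56 of the 60 ranked pairs the lower member stays the same; one reaction energy alone shifts by 0.2 kcal/mol in the median, at least double the 0.1 kcal/mol of a difference; the accuracy of the continuum model is not what these counts test.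

The rule holds exactly here: the difference is the same to the tenth at both settings; in the gas phase as in the conductor-like model of toluene, the lower reaction energy belongs to the chloro member.

How often such an estimate holds was counted on some computed cases of the class; for further cases it may hold less often.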